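`COC(=O)[C:7](C#N)=[N+:8]=[N-:5].O=S(=O)(c1ccc(Cl)cc1)[C:4]#[N:9]`

Two groups sit on C7, the diazo carbon of one molecule: a methyl ester group and a cyano group. One group sits on C4, the cyano carbon of the other molecule: a sulfonyl group, whose sulfur also carries a benzene ring with chlorine para to it. The reaction as drawn is `COC(=O)[C:7](C#N)=[N+:8]=[N-:5].O=S(=O)(c1ccc(Cl)cc1)[C:4]#[N:9]>>COC(=O)[C@@:7]1(C#N)[N:8]=[N:5][N:9]=[C:4]1S(=O)(=O)c1ccc(Cl)cc1`. As drawn, from left to right, this step is a 1,3-dipolar cycloaddition of a diazo compound to a cyano group.

Which atoms make up the two reacting units? The diazo unit is the chain C7, N8, N5, with a formal positive charge on N8 and a formal negative charge on N5. Two cyano groups stand in the drawing, and the one that reacts is the one on sulfur, with C4 triply bonded to N9.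

Which bonds change? Two bonds form, and each joins an end of the chain to an end of the triple bond: C7-C4 between the two carbons, N5-N9 between the two nitrogens. C7-N8 drops to a single bond. C4-N9 drops from a triple to a double bond.

What is new in the product? It holds a five-membered ring of two carbons and three nitrogens, free of formal charges. C7 is now a stereocentre with four single bonds, to the ester carbon, the cyano carbon, N8 and C4. C4 bears the sulfonyl group on a ring carbon with a double bond to N9.

The geometries come from B3LYP-D3(BJ)/def2-SVP; the barriers, electronic energies in the gas phase, count from the separated molecules. Between B3LYP/def2-SVP and B3LYP-D3(BJ)/def2-SVP this step's barrier moves by -10.7 kcal/mol: from 24.3 kcal/mol to 13.6 kcal/mol. The class's own record, 57 steps computed alike: a median move of -6.8 kcal/mol, eight of ten from -8.7 kcal/mol to -5.2 kcal/mol: this step lies under the lower end of that span. The barrier at B3LYP-D3(BJ)/def2-SVP of a next step computed alike is estimated by its barrier at B3LYP/def2-SVP with the class's median added, give or take 1.9 kcal/mol: in the class itself that held for eight of ten or more of the steps. Left as it stands, this step's 24.3 kcal/mol at B3LYP/def2-SVP lies 10.7 kcal/mol from its barrier at B3LYP-D3(BJ)/def2-SVP; adding the median gives 17.5 kcal/mol and leaves 3.9 kcal/mol: outside the allowance. This step is not among the 57 steps counted.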